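The reactant end of the path holds the closed ring, with every bond as drawn: `CN(C)C(=O)c1ccc([C:2]2=[CH:1][C:6](=[O:9])[C:3](=[O:4])[O:8]2)cc1>>CN(C)C(=O)c1ccc([C:2]([CH:1]=[C:6]=[O:9])=[O:8])cc1.[C-:3]#[O+:4]`. The step drawn here, read from left to right, is a loss of carbon monoxide from a furan-2,3-dione to an alpha-oxoketene.

The ring of the reactant `CN(C)C(=O)c1ccc([C:2]2=[CH:1][C:6](=[O:9])[C:3](=[O:4])[O:8]2)cc1` has five members: C2, C1, C6, C3 and O8. Its one ring oxygen, O8, joins C2 to C3. C2 and C1 share the carbon-carbon double bond of the ring. C6 bears the ketone oxygen O9, C3 bears the carbonyl oxygen O4, and C3 and C6 are bonded to each other, so the ring holds two adjacent carbonyl carbons. C3, with O4 and O8 on it, is the carbonyl carbon of a cyclic ester. C1 bears one hydrogen, the only hydrogen on the ring. C6 and C3 bear no group other than their oxygens. C2, next to O8, bears a benzene ring, and at the para position of that benzene ring stands a dimethylamide group, whose carbonyl carbon is bonded to the benzene ring and whose nitrogen carries two methyl groups.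

Reading across the arrow, C3 and O4 are the atoms that depart. O8-C3 breaks. C3-C6 breaks. These are the two bonds that are lost, and both of them end at C3, which carries O4 away as carbon monoxide, `[C-:3]#[O+:4]`. C3-O4 rises to a triple bond in that molecule. With C3 gone the ring is open, and the remaining chain runs O8, C2, C1, C6, O9. No new bond joins atoms that were apart in the reactant: every other change lies between neighbours already bonded. O8-C2 rises to a double bond, and C2 becomes a ketone carbon. C1-C2 drops to a single bond. C6-C1 rises to a double bond, and C6 ends with double bonds to C1 and to O9. The product `CN(C)C(=O)c1ccc([C:2](=[O:8])[CH:1]=[C:6]=[O:9])cc1` has the ketone carbon C2 and the ketene carbon C6 on either side of C1, which keeps its hydrogen. The benzene ring with its dimethylamide group stays on C2 through the whole step.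

At B3LYP-D3(BJ)/def2-SVP in the gas phase: electronic energies, counted from the minimum at the reactant end of the path; a bond's progress is the share made of its change in Wiberg bond order between the path's two ends. The step has a barrier of 28.4 kcal/mol and a reaction energy of +19.1 kcal/mol. The saddle point has O8-C3 at 2.07 Å (bond order 0.25) and C3-C6 at 2.08 Å (bond order 0.36). The 158 steps of its class, computed alike, have a median of 69% for how far the two breaking bonds have come at the saddle point, and eight of ten lie between 65% and 74%; here it is 67% on the mean: this step lies inside that span. Cut in two at their median reaction energy, +18.8 kcal/mol, these steps part so: the less uphill half has its saddle points at a median of 67%, the other half at 72%: in this class the bonds have come less far at the saddle points of the less uphill steps; this step is of the more uphill half. Beside two other classes computed alike, from the most downhill on, each with its median reaction energy and the median of how far the bonds have come at its saddle points: a 1,3-dipolar cycloaddition of an azomethine imine to an alkyne, 57 steps: -58.7 kcal/mol, 24%; a transfer of two hydrogens from an amine borane to a carbonyl group, 97 steps: -15.3 kcal/mol, 38%; this step's class, 158 steps: +18.8 kcal/mol, 69%. Of every 100 steps of this step's class 78 have the bond in O8-C3's place further along at the saddle point, 0 the one in C3-C6's place, and in 22 the two are level or no call can be made; in this step O8-C3 is the further along. Within 5 points of the median of this step's class: there lie eight of ten or more of its steps, and so much a next step of the class has to allow for; less far the less uphill that next step is.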